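Bonds to make in `FC(F)[C:4]#[N+:3][S-:5].CC[C:2](C1CC1)=[O:8]>>CC[C@@:2]1(C2CC2)[C:4](C(F)F)=[N:3][S:5][O:8]1`: C4-C2 and S5-O8. Two multiple bonds go down as well: C2-O8 drops to a single bond, and C4-N3 drops from triple to double. As drawn, from left to right, this step is a 1,3-dipolar cycloaddition of a nitrile sulfide to a carbonyl group. This way round is computed here as a rival to the other one; whether partners of these two kinds take it in an experiment is not said here. Partner A is `FC(F)[C:4]#[N+:3][S-:5]`, which bears N3, C4 and S5, and partner B is `CC[C:2](=[O:8])C1CC1`, which bears C2 and O8.

Now the neighbours. C4 carries a difluoromethyl group. C2 is a ketone carbon with an ethyl group and a cyclopropyl group on it, and it goes from three neighbours to four. S5 is the end atom of partner A and carries the formal negative charge, while N3 carries the formal positive one. The product is a five-membered ring made of two carbons, a nitrogen, a sulfur and an oxygen.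

Open questions: does the path pass through an intermediate, or do both new bonds come from one saddle point? Where does that point lie between the two ends? Which partner gives electrons, what does bending each partner cost, and how high is the climb?

The path has a single stage, and its saddle point has a single imaginary frequency of 451i cm-1. Of the stretching of the two forming bonds in the imaginary mode, C4-C2 makes up 85%. The optimised structure there has 1.98 Å for C4-C2 and 2.41 Å for S5-O8 at the transition state. For scale, the closed ring has C4-C2 measuring 1.54 Å at the product end of the path and S5-O8 measuring 1.71 Å.

Next, a gauge of progress: charges are IAO charges and bond orders are Wiberg bond orders in the IAO basis, at B3LYP-D3(BJ)/def2-SVP. How far has each new bond come? The bond order of S5-O8 at the transition state, 0.28, is smaller than that of C4-C2, 0.43. C4-C2 stands at 46% of its change in bond order at the transition state, and S5-O8 stands at 32% of its change in bond order. Alongside these come C4-N3 with a bond order of 2.00 and C2-O8 with a bond order of 1.46. The transition state is early.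

On to electrons, starting with the frontier orbitals: the gap from the HOMO of partner B to the LUMO of partner A at B3LYP-D3(BJ)/def2-SVP, 5.3 eV, is smaller than the gap from the HOMO of partner A to the LUMO of partner B at B3LYP-D3(BJ)/def2-SVP, 6.2 eV. The charge count at the saddle point: partner A has given up 0.17 e of charge at the transition state, and partner B has taken up 0.17 e of charge at the transition state.

Energies now: what follows is electronic energy at ωB97M-V/def2-TZVP on geometries from B3LYP-D3(BJ)/def2-SVP in the gas phase wherever nothing else is named, with each barrier counted from the separated molecules. What does bending each partner cost, and what comes back? The 22.0 kcal/mol of electronic energy to distort partner A, the 14.6 kcal/mol of electronic energy to distort partner B and the electronic interaction energy of -22.7 kcal/mol between them add up to the barrier of 13.9 kcal/mol in electronic energy above the separated molecules at B3LYP-D3(BJ)/def2-SVP in the gas phase. For the climb itself, the calculation gives a barrier of 18.5 kcal/mol in electronic energy above the separated molecules at ωB97M-V/def2-TZVP//B3LYP-D3(BJ)/def2-SVP in the gas phase. Where does the step end? The computed answer is a -29.6 kcal/mol reaction energy in electronic energy between the separate, relaxed molecules of the two sides at ωB97M-V/def2-TZVP//B3LYP-D3(BJ)/def2-SVP in the gas phase.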